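`CO/[C:3](=[N:2]\C)[N-:7][N+:5]#[C:6]c1ccc(F)cc1`

Student: Which bonds have to be made and broken on the way from the open chain to the ring in this step?

Tutor: Let us start from the drawing and look at the atoms N2, C3, N7, N5 and C6 in it: `CO/[C:3](=[N:2]\C)[N-:7][N+:5]#[C:6]c1ccc(F)cc1>>CO[c:3]1[n:2](C)[c:6](-c2ccc(F)cc2)[n:5][n:7]1`. As drawn, from left to right, this step is a ring closure of an N-imidoyl nitrile imine to a 4H-1,2,4-triazole. One bond forms, C6-N2, and no bond is drawn as breaking. The reactant holds an open chain of five atoms, running N2, C3, N7, N5, C6, and the new bond joins the two ends of that chain, which closes a five-membered ring. That ring holds three nitrogens, N2, N5 and N7, and two carbons, C3 and C6. In the reactant, N2 carries a methyl group, C3 a methoxy group, N7 the formal negative charge and N5 the formal positive charge. C6 carries a phenyl group with fluorine at its para position. The other changes are changes of bond type, read with the product written in localised bonds. C3-N2 drops to a single bond from the double bond of the reactant. N7-C3 rises to a double bond. C6-N5 is a triple bond in the reactant and a double bond in the product. N2 ends up with three single bonds, to its methyl carbon, to C3 and to C6. The product is drawn with no formal charge on any atom.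

The geometries are those optimised in the gas phase, and a solvent model enters by single-point energies on them; every barrier is taken from the reactant at its lowest located minimum; every barrier here is an electronic energy at B3LYP-D3(BJ)/def2-SVP. In the gas phase this step's barrier is 5.6 kcal/mol; in a conductor-like polarizable continuum model of toluene it is 6.3 kcal/mol; the shift with the change of medium is +0.7 kcal/mol. Among the steps counted for the class, 44 in all, the barrier shifts by a median of +0.5 kcal/mol, in eight of ten steps by +0.2 kcal/mol to +0.8 kcal/mol; this step belongs to those counted and lies within that span. Turning to a further step of this class, to get the barrier in the conductor-like model of toluene, add 0.5 kcal/mol to the one in the gas phase, plus or minus 0.3 kcal/mol (so far does the span reach from its median); the margin is on the shift alone, not on how true the continuum model is; the margin of this class is larger than half of its median shift (0.3 kcal/mol against 0.5 kcal/mol): in eight of ten counted steps the barrier shifts the same way, by +0.2 kcal/mol at one end and +0.8 kcal/mol at the other. Taking this step as the case, 5.6 kcal/mol plus 0.5 kcal/mol is 6.1 kcal/mol; the calculation in the conductor-like model of toluene gives 6.3 kcal/mol; the two lie 0.2 kcal/mol apart, inside the margin; had nothing been added, 0.7 kcal/mol would lie between the two.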